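How evenly do the new carbon-carbon bonds take shape when the furan adds to the alkene of this ester? The step as drawn is `[CH:2](/c1ccccc1F)=[CH:4]\C(=O)O[C@@H](Cn1c(cnc1C)[N+](=O)[O-])C.[cH:3]1[cH:1][cH:5]o[cH:6]1>>[CH:3]1[C@H:6]2O[C@H:5]([C@@H:4](C(O[C@@H](Cn3c(cnc3C)[N+]([O-])=O)C)=O)[C@@H:2]2c2ccccc2F)[CH:1]=1`. As drawn, the step is a Diels-Alder reaction.

In the substrate, C4 and C2 are the alkene carbons: C4 bears the ester carbonyl group, and C2 bears a phenyl ring with a fluorine atom on it. The alcohol part of the ester carries an imidazole ring with a methyl group and a nitro group. In the furan, C6 and C5 flank the ring oxygen, and C3 and C1 complete the ring. Bonds C2-C6 and C4-C5 form. C4-C2 falls to a single bond. C6-C3 and C1-C5 drop to single bonds, while C3-C1 turns into a double bond. In the product, the ring oxygen bridges C6 and C5.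

The two alkene carbons carry different groups, whereas C6 and C5 each bear hydrogen and the ring oxygen. Does that difference show in the new bonds? Which of them is the shorter at the saddle point, and what are their bond orders? A neural network potential named OrbMol v2 supplied the geometries and energies. The potential was fitted to ωB97M-V with def2-TZVPD. A small network trained on like steps at the potential's target DFT level corrected both geometries and energies.

The saddle point shows C2-C6 of length 2.04 Å and C4-C5 at 2.17 Å in the transition state. For comparison, the calculation places C2-C6 at 1.57 Å at the end of the path and C4-C5 at 1.57 Å at the product end of the path. Bond orders give a second view of the saddle point. GFN2-xTB yielded the Wiberg bond orders and the charges. The new bonds appear as C2-C6 with a bond order of 0.40 at the transition state and C4-C5 with a bond order of 0.33. The alkene bond of the substrate stands as C4-C2 with a bond order of 1.37. Within the furan ring, the values are C6-C3 with a bond order of 1.29, C3-C1 with a bond order of 1.56 and C1-C5 with a bond order of 1.31.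

Which partner gives electron density to the other at this point? The furan has given up electron density at the saddle point, and the substrate has taken up electron density at the saddle point.

How high in energy does this arrangement lie? Barriers are counted from the complex of both partners, as gas-phase electronic energy. This step has a barrier of 24.6 kcal/mol. And what is the energy balance of the whole step? The calculation arrives at a reaction energy of -4.9 kcal/mol, from one end of the path to the other. The barrier starts from one conformer and arrangement of the partners, and a lower one may exist. The carbonyl group on the alkene lies under the diene (endo), and the other approach is not told here.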